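Which groups sit at the reacting atoms? The reaction as drawn is `O=C(C(F)(F)F)[C:5]#[N+:2][S-:4].[CH2:7]=[O:3]>>O=C(C(F)(F)F)[C:5]1=[N:2][S:4][CH2:7][O:3]1`.

As drawn, from left to right, this step is a 1,3-dipolar cycloaddition of a nitrile sulfide to a carbonyl group.

What does each molecule bring? In `O=C([C:5]#[N+:2][S-:4])C(F)(F)F`, C5 is triple-bonded to N2, and N2 is singly bonded to S4. N2 carries a formal positive charge and S4 a formal negative charge. Beyond the triple bond, C5 bears a carbonyl group, and the carbon of that carbonyl group bears a trifluoromethyl group. S4 is a terminal atom, bonded to N2 alone. The partner, `[CH2:7]=[O:3]`, is formaldehyde: C7 bears two hydrogens and is double-bonded to O3.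

Which bonds change between these atoms? Two bonds form. C5-O3 joins the carbon of the chain to the oxygen of formaldehyde, and S4-C7 joins the terminal sulfur to the carbon of formaldehyde. O3-C7 drops to a single bond. C5-N2 is drawn triple in the reactant and double in the product.

What does the product look like? The product `O=C([C:5]1=[N:2][S:4][CH2:7][O:3]1)C(F)(F)F` carries no formal charge. Its five-membered ring runs through C5, N2, S4, C7 and O3.

Nothing was optimised in a solvent model: the gas-phase geometries are kept, and the energy in such a model is computed on them as they are; every barrier is taken from the separated molecules; all barriers rest on electronic energies from B3LYP-D3(BJ)/def2-SVP. This step's barrier is 2.0 kcal/mol in the gas phase and 4.0 kcal/mol in a conductor-like polarizable continuum model of acetonitrile, and the shift is +2.0 kcal/mol. Taking the 49 counted steps of the class together, the shifts centre on a median of +3.8 kcal/mol, with eight of ten inside +2.1 kcal/mol to +5.4 kcal/mol; this step, itself counted, lies below that span. Should a further step of the class come up, add 3.8 kcal/mol to the value in the gas phase, and the result estimates that step's barrier in the conductor-like model of acetonitrile, plus or minus 1.7 kcal/mol, the farthest that the span runs from its median; the margin is on the shift alone, not on how true the continuum model is. On the present step 2.0 kcal/mol plus 3.8 kcal/mol comes out at 5.8 kcal/mol, beside 4.0 kcal/mol computed in the conductor-like model of acetonitrile, a distance of 1.8 kcal/mol, outside the margin; had nothing been added, 2.0 kcal/mol would lie between the two.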